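In `C[CH-:1]/[NH+:8]=[N:3]/O` the carbon C1 carries a methyl group, one hydrogen and the formal negative charge, and it is bonded to N8. N8 bears one hydrogen and the formal positive charge and is doubly bonded to N3, which carries a hydroxyl group. The other reactant, `C1[CH2:4][CH2:9]1`, is an unsubstituted ring of three carbons, and C4 and C9 are two of its methylene groups. In the product `C[CH:1]1[CH2:9]C[CH2:4][N:3](O)[NH:8]1`, C1-C9 and C4-N3 are new bonds and C4-C9 is lost, so the small ring opens and a six-membered ring closes through C1, N8, N3, C4, the third carbon of the old ring and C9. N3-N8 drops to a single bond. At the saddle point the reacting atoms C1, N8, N3, C4 and C9 form a ring of five atoms. This saddle point and the minima on both sides were optimised at B3LYP-D3(BJ)/def2-SVP, and every other level is a single point on those geometries. How high is the barrier at the level of the geometries? What do the single points give, and how large is each shift? For the energies that follow, the level is B3LYP-D3(BJ)/def2-SVP in the gas phase and the energies are given in electronic energy, unless something else is named; a barrier is counted from the separated molecules. On the optimised structures, the calculation gives a barrier of 51.0 kcal/mol in electronic energy above the separated molecules at B3LYP-D3(BJ)/def2-SVP in the gas phase. One single point arrives at a barrier of 57.4 kcal/mol in electronic energy above the separated molecules at B3LYP/def2-SVP//B3LYP-D3(BJ)/def2-SVP in the gas phase. The other single point comes to a barrier of 59.9 kcal/mol in electronic energy above the separated molecules at M06-2X/def2-TZVP//B3LYP-D3(BJ)/def2-SVP in the gas phase. The shifts come in the same order. As for the dispersion term, at B3LYP-D3(BJ)/def2-SVP, in electronic energy, the D3(BJ) dispersion term lowers the barrier, counted from the separated molecules, by 6.4 kcal/mol. As for the change of level, going from B3LYP-D3(BJ)/def2-SVP to M06-2X/def2-TZVP//B3LYP-D3(BJ)/def2-SVP, in electronic energy in the gas phase, raises the barrier, counted from the separated molecules, by 8.9 kcal/mol.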